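The reaction as drawn is `c1ccc([CH:2]=[N+:4]=[N-:7])cc1.C[C:6]#[C:3]c1ccco1>>C[C:6]1=[C:3](c2ccco2)[N:7]=[N:4][C@@H:2]1c1ccccc1`. On the left, C2 carries a phenyl ring and one hydrogen and is doubly bonded to N4, which is doubly bonded in turn to the terminal atom N7. As drawn, N4 has a positive formal charge and N7 a negative one. In the second molecule, C6 and C3 are joined by a triple bond: C6 carries a methyl group, and C3 carries a furan ring, attached through the ring carbon next to the oxygen.

The step drawn here, read from left to right, is a 1,3-dipolar cycloaddition of a diazo compound to an alkyne.

The right-hand side shows what must change. C2 is bonded to C6 there and N7 to C3, so two bonds form and a five-membered ring closes through C2, N4, N7, C3 and C6. C2-N4 drops to a single bond. C6-C3, a triple bond on the left, is drawn as a double bond on the right, and N7-N4 is drawn double on both sides. C2 keeps its phenyl ring and its hydrogen and is now a stereocentre; the methyl group stays on C6 and the furan ring on C3.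

Following these atoms along the path calls for numbers, and numbers call for a setting. The setting, unless another is named: electronic energy, B3LYP-D3(BJ)/def2-SVP, the gas phase, with a barrier measured from the complex of the two partners. By bond order is meant the Wiberg bond order in the IAO basis. The two pairs to watch are C2 with C6 and N7 with C3. 2% into the stretch of the path in which the bonds change, the electronic energy at B3LYP-D3(BJ)/def2-SVP in the gas phase stands at 15.1 kcal/mol above the complex of the two partners; C2-C6 is 2.62 Å long (bond order 0.06), N7-C3 is 2.61 Å long (0.05).

Where on this stretch does the transition state lie? The transition state comes at 32% of the stretch of the path in which the bonds change.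

How high does that transition state stand? The calculation gives a 22.2 kcal/mol barrier at B3LYP-D3(BJ)/def2-SVP in the gas phase, in electronic energy, above the complex of the two partners, and beside it stands a 23.7 kcal/mol barrier at ωB97M-V/def2-TZVP//B3LYP-D3(BJ)/def2-SVP in the gas phase, in electronic energy, above the complex of the two partners.

How far have the two forming bonds come at the transition state? At the transition state the two forming bonds stand, on average, at 27% of their change in bond order; under 40% counts as early and over 60% as late, so it is early; the per cent of the stretch measures something else, the place on the way.

Past the transition state, how long are C2-C6 and N7-C3, and where does the energy stand? 50% into the stretch of the path in which the bonds change, the electronic energy at B3LYP-D3(BJ)/def2-SVP in the gas phase stands at 17.0 kcal/mol above the complex of the two partners; C2-C6 is 2.01 Å long (bond order 0.57), N7-C3 is 2.13 Å long (0.47).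

The point at 50% of that stretch is not the path's end: its energy stands 56.0 kcal/mol above the minimum at the product end of the path. For the step as drawn, the calculation finds a -39.0 kcal/mol reaction energy at B3LYP-D3(BJ)/def2-SVP in the gas phase, in electronic energy, between the minima at the two ends of the path.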